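`CC[C:6]#[N+:4][CH2-:3].C[N:7]=[CH2:9]`

Bonds to make: C6-C9 and C3-N7. Nothing drawn breaks outright, though C9-N7 drops to a single bond and N4-C6 drops from a triple to a double bond. The reaction as drawn: `CC[C:6]#[N+:4][CH2-:3].C[N:7]=[CH2:9]>>CC[C:6]1=[N:4][CH2:3][N:7](C)[CH2:9]1`.

Reading the left partner, `[CH2-:3][N+:4]#[C:6]CC`: C3 is a methylene end with a formal negative charge, bonded to N4, which carries a formal positive charge and is triple-bonded to C6. C6 bears the ethyl group. Now the right partner, `[CH2:9]=[N:7]C`: C9 is a methylene end, double-bonded to N7, and N7 bears the methyl group. So the two ends of the left partner, C3 and C6, each meet one atom of the right partner: C3 meets N7, C6 meets C9. The drawn product `CC[C:6]1=[N:4][CH2:3][N:7](C)[CH2:9]1` has a five-membered ring with two ring nitrogens. The ring reads C6, N4, C3, N7, C9 and back to C6. The ethyl group stays on its carbon and the methyl group stays on its nitrogen.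

The step drawn here, read from left to right, is a 1,3-dipolar cycloaddition of a nitrile ylide to an imine.

Three things are open for these notes: where the saddle point sits, how high it is, and how the two new bonds move relative to each other.

Conventions for what comes: energies are given in electronic energy at B3LYP-D3(BJ)/def2-SVP in the gas phase, unless something else is named, and a barrier is counted from the complex of the two partners. Charges are IAO charges and bond orders are Wiberg bond orders in the IAO basis.

Now the path from the reactant end, one atom pair at a time: C6 with C9, C3 with N7. At 26% of the stretch of the path in which the bonds change the electronic energy at B3LYP-D3(BJ)/def2-SVP in the gas phase is 6.6 kcal/mol above the complex of the two partners, with C6-C9 at 2.50 Å (bond order 0.15), C3-N7 at 2.66 Å (0.10).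

Where does the transition state lie? The transition state lies at 44% of the stretch of the path in which the bonds change.

What do the two atom pairs look like at that point? At 44% of the stretch of the path in which the bonds change the electronic energy at B3LYP-D3(BJ)/def2-SVP in the gas phase is 8.4 kcal/mol above the complex of the two partners, with C6-C9 at 2.31 Å (bond order 0.29), C3-N7 at 2.40 Å (0.22).

How high is the saddle point? The calculation gives an 8.4 kcal/mol barrier in electronic energy above the complex of the two partners at B3LYP-D3(BJ)/def2-SVP in the gas phase. Beside it stands a 9.2 kcal/mol barrier in electronic energy above the complex of the two partners at ωB97M-V/def2-TZVP//B3LYP-D3(BJ)/def2-SVP in the gas phase.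

How far have the bond changes come at the transition state? Judged by how far the bond changes have come at the transition state, 26% on average (under 40% early, over 60% late), the transition state is early; the per cent of the stretch says where it lies on the way, which is another measure.

Next the two new bonds side by side, C6-C9 and C3-N7. Do they change together or one after the other? Along the path C6-C9 and C3-N7 change together. Along the path the bonds change in one stage.

Same atoms, now beyond the saddle point: C6 with C9, C3 with N7. At 73% of the stretch of the path in which the bonds change the electronic energy at B3LYP-D3(BJ)/def2-SVP in the gas phase is 8.0 kcal/mol below the complex of the two partners, with C6-C9 at 1.97 Å (bond order 0.72), C3-N7 at 1.95 Å (0.68).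

The point at 73% of that stretch is not the path's end: its energy stands 50.9 kcal/mol above the minimum at the product end of the path. The computed step has a reaction energy in electronic energy between the minima at the two ends of the path at B3LYP-D3(BJ)/def2-SVP in the gas phase that comes to -58.9 kcal/mol. With the geometries unchanged, a better level, ωB97M-V/def2-TZVP, gives this step a reaction energy of -65.9 kcal/mol.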